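`Fc1ccc([C:9]#[N+:7][O-:1])cc1.FC(F)(F)[C:3]#[CH:2]>>Fc1ccc(-[c:9]2[n:7][o:1][cH:2][c:3]2C(F)(F)F)cc1`

`Fc1ccc([C:9]#[N+:7][O-:1])cc1.OC[C:3]#[CH:2]>>OC[c:3]1[c:9](-c2ccc(F)cc2)[n:7][o:1][cH:2]1`

Each of the two reactions drawn here, read from left to right, is a 1,3-dipolar cycloaddition of a nitrile oxide to an alkyne.

The single change between the two structures sits on C3 of the alkyne: the trifluoromethyl member has a trifluoromethyl group there, the hydroxymethyl member a hydroxymethyl group. Everything else in the two drawings is shared. The nitrile oxide is the same molecule in both reactions: a benzene ring with fluorine para to C9, then the chain C9, N7, O1, with a triple bond from C9 to N7, a positive charge on N7 and a negative charge on O1. Each alkyne is terminal: C2 carries a hydrogen, C3 carries the varied group, and a triple bond joins the two carbons.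

In both reactions two new bonds form, C9-C3 and O1-C2, each joining one end of the nitrile oxide to one end of the alkyne. No bond is drawn as breaking. C9-N7 goes from a triple bond to a double bond, and so does C3-C2. The charges on N7 and O1 are gone from the drawn product. The varied group stands directly on a reacting atom: C3 is the carbon that gains the new bond to C9.

Each product is an isoxazole, a five-membered ring running O1, N7, C9, C3, C2 and back to O1. The fluorophenyl ring stays on C9, the varied group stays on C3 beside it, and the hydrogen stays on C2 beside the ring oxygen.

A gap is called only where it is larger than 1.0 kcal/mol; every barrier below is an electronic energy at B3LYP-D3(BJ)/def2-SVP; both members' barriers are counted from the separated molecules; no structure is optimised anew in the solvent model: the geometries are the gas-phase ones. The barriers in the gas phase are 6.7 kcal/mol for the trifluoromethyl member and 10.5 kcal/mol for the hydroxymethyl member, a gap of 3.8 kcal/mol with the trifluoromethyl member as the lower. For the trifluoromethyl member the barrier in a conductor-like polarizable continuum model of toluene is 7.8 kcal/mol, for the hydroxymethyl member it is 11.4 kcal/mol, a gap of 3.6 kcal/mol with the trifluoromethyl member as the lower. Between the gas phase and the conductor-like model of toluene the two barriers move by +1.1 kcal/mol (the trifluoromethyl member) and +0.9 kcal/mol (the hydroxymethyl member); the gap between the two, counted as the hydroxymethyl member's barrier less the trifluoromethyl member's, changes from +3.8 kcal/mol to +3.6 kcal/mol, by 0.2 kcal/mol. Over 182 counted pairs, made of 139 reactions of this class, the same change of medium moves a barrier by 1.1 kcal/mol in the median and a pair's gap by 0.2 kcal/mol, sizes without sign; eight of ten gaps move by 0.5 kcal/mol or less; among the 99 pairs with a called gap in the gas phase the order is the same in the conductor-like model of toluene for 92, the other way round for none and too close to call for 7; this pair is one of those counted. When a further pair of the class is taken up, the gap in the conductor-like model of toluene is estimated as the gap in the gas phase, plus or minus 0.5 kcal/mol in eight cases of ten; against a gap's 0.2 kcal/mol, a barrier's own median move is 1.1 kcal/mol: twice as much or more; what is counted is what the change of medium does to a pair's gap, not the error of the continuum model. This pair's gap moves by 0.2 kcal/mol, within the allowance of 0.5 kcal/mol; and the order stands: the lower barrier is the trifluoromethyl member's in the gas phase and in the conductor-like model of toluene.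

How often such an estimate holds was counted on some computed cases of the class; for further cases it may hold less often.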